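How high is the barrier of the step `COC(=O)c1ccc([C@@:3]2(C)[CH2:5][C:1](=O)[O:8]2)cc1>>COC(=O)c1ccc([C:3](C)=[O:8])cc1.O=[C:1]=[CH2:5]`, and how does the number shift from one kind of energy to the next?

C3 carries a methyl group and a benzene ring, and that ring bears a methyl ester group at the position opposite C3. C3 is also bonded to C5 and to O8. C5 is a methylene carbon lying between C3 and C1. C1 is a carbonyl carbon, bonded to O8 and holding a second oxygen of its own. The reactant `COC(=O)c1ccc([C@@:3]2(C)[CH2:5][C:1](=O)[O:8]2)cc1` thus contains a four-membered ring with one oxygen in it, beside its benzene ring. As drawn, C5-C3 breaks and O8-C1 breaks. C5-C1 rises to a double bond, and C3-O8 rises to a double bond. The products are `COC(=O)c1ccc(C(C)=O)cc1` and `C=C=O`.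

As drawn, from left to right, this step is a [2+2] cycloreversion of a beta-lactone to a ketene and a carbonyl compound.

Three questions are open. How high does the saddle point of this step stand above the reactant? Which way does the number move as each further term is brought in? And how far do the treatment of the low modes and the standard state move it?

As a convention, energies are given in electronic energy at ωB97M-V/def2-TZVP//B3LYP-D3(BJ)/def2-SVP in the gas phase, unless something else is named, and a barrier is counted from the reactant at its lowest located minimum.

The answer starts from the bare electronic energy, where the step has a 54.7 kcal/mol barrier in electronic energy above the reactant at its lowest located minimum at ωB97M-V/def2-TZVP//B3LYP-D3(BJ)/def2-SVP in the gas phase.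

Zero-point energy is the next term, and going from electronic energy to electronic energy with zero-point energy at B3LYP-D3(BJ)/def2-SVP in the gas phase lowers the barrier, counted from the reactant at its lowest located minimum, by 2.9 kcal/mol. With that term in place, the step has a 51.7 kcal/mol barrier in electronic energy with zero-point energy above the reactant at its lowest located minimum at ωB97M-V/def2-TZVP//B3LYP-D3(BJ)/def2-SVP in the gas phase.

Enthalpy comes next, and going from electronic energy to enthalpy at B3LYP-D3(BJ)/def2-SVP in the gas phase lowers the barrier, counted from the reactant at its lowest located minimum, by 2.5 kcal/mol. The corresponding figure for the step is a 52.2 kcal/mol barrier in enthalpy above the reactant at its lowest located minimum at ωB97M-V/def2-TZVP//B3LYP-D3(BJ)/def2-SVP in the gas phase.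

The free energy of activation is the free-energy difference between the saddle point and the reactant, the quantity that enters the rate of a step in transition-state theory.

For the harmonic treatment, going from electronic energy to free energy (harmonic, 1 atm) at B3LYP-D3(BJ)/def2-SVP in the gas phase lowers the barrier, counted from the reactant at its lowest located minimum, by 3.2 kcal/mol. The step then has a 51.5 kcal/mol barrier in free energy (harmonic, 1 atm) above the reactant at its lowest located minimum at ωB97M-V/def2-TZVP//B3LYP-D3(BJ)/def2-SVP in the gas phase.

The treatment of the low modes is the next choice, and here going from electronic energy to free energy (low modes after Grimme, 1 atm) at B3LYP-D3(BJ)/def2-SVP in the gas phase lowers the barrier, counted from the reactant at its lowest located minimum, by 3.4 kcal/mol. That treatment gives the step a 51.3 kcal/mol barrier in free energy (low modes after Grimme, 1 atm) above the reactant at its lowest located minimum at ωB97M-V/def2-TZVP//B3LYP-D3(BJ)/def2-SVP in the gas phase.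

The standard state is the final choice. With the harmonic treatment, the step at the new standard state has a 51.5 kcal/mol barrier in free energy (harmonic, 1 M) above the reactant at its lowest located minimum at ωB97M-V/def2-TZVP//B3LYP-D3(BJ)/def2-SVP in the gas phase. With the low modes after Grimme, the same standard state gives a 51.3 kcal/mol barrier in free energy (low modes after Grimme, 1 M) above the reactant at its lowest located minimum at ωB97M-V/def2-TZVP//B3LYP-D3(BJ)/def2-SVP in the gas phase.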